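`O=C(C(F)(F)F)[C:9]#[N+:6][S-:8].CO[C@H](C)[CH:5]=[O:4]`

Bonds to keep track of, by label: C9-O4, S8-C5, C9-N6 and O4-C5, all in this reaction: `O=C(C(F)(F)F)[C:9]#[N+:6][S-:8].CO[C@H](C)[CH:5]=[O:4]>>CO[C@H](C)[C@@H:5]1[S:8][N:6]=[C:9](C(=O)C(F)(F)F)[O:4]1`. The step drawn here, read from left to right, is a 1,3-dipolar cycloaddition of a nitrile sulfide to a carbonyl group.

On the left stands the nitrile sulfide, a chain of three atoms running C9, N6, S8. C9 is triply bonded to N6, and N6 is singly bonded to S8. As drawn, N6 carries a formal plus charge and S8 a formal minus charge. C9 also bears a ketone carbonyl group, whose carbon holds a trifluoromethyl group.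

Its partner is an aldehyde with a methoxy group on the carbon next to the carbonyl group. O4 is the carbonyl oxygen, double-bonded to C5. C5 carries one hydrogen and a neighbouring stereocentre, a carbon with a methoxy group, a methyl group and a hydrogen.

The right side is a single molecule with a five-membered ring made of C5, S8, N6, C9 and O4. C9-O4 forms, joining the carbon end of the chain to the aldehyde oxygen. S8-C5 forms, joining the sulfur end to the aldehyde carbon. C9-N6 drops to a double bond, the one double bond in the ring. O4-C5 drops to a single bond. The product carries no formal charge on any atom. C9 now has three neighbours: O4, N6 and the ketone carbon. C5 now holds four different groups, namely hydrogen, O4, S8 and the side chain with the methoxy group, and it is drawn as a stereocentre with a defined configuration.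

The geometries come from B3LYP-D3(BJ)/def2-SVP and stay the same at both levels; the comparison is of electronic energies in the gas phase; a reaction energy is the difference between the separate, relaxed molecules of the two sides. At B3LYP/def2-SVP this step's reaction energy is -30.4 kcal/mol; at B3LYP-D3(BJ)/def2-SVP it is -37.3 kcal/mol: the reaction energy shifts by -6.9 kcal/mol. Over 63 counted steps of this class, the median shift is -7.3 kcal/mol, with eight of ten between -9.4 kcal/mol and -5.6 kcal/mol; this step, one of those counted, lies inside that span. For a further step of this class, its reaction energy at B3LYP/def2-SVP less 7.3 kcal/mol stands for the one at B3LYP-D3(BJ)/def2-SVP, usually to within 2.1 kcal/mol (how far that span reaches from its median); such a margin covers the move from one level to the other and says nothing of the error left at the second. On this step: -30.4 kcal/mol less 7.3 kcal/mol gives -37.7 kcal/mol; the value computed at B3LYP-D3(BJ)/def2-SVP is -37.3 kcal/mol, 0.4 kcal/mol away, inside the margin.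

How often such an estimate holds was counted on some computed cases of the class; for further cases it may hold less often.

This step's reaction energy is better taken from ωB97M-V/def2-TZVP, which on the same geometries gives -47.4 kcal/mol.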